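Student: How large is the correction to the barrier of this step, and what margin belongs on a further one?

Tutor: The ring of atoms in which the bonds change has five members at the saddle point, and they come from this reaction: `[CH2:3]=[NH+:2][CH2-:4].CCO[C:6](C)=[CH2:1]>>CCO[C@:6]1(C)[CH2:4][NH:2][CH2:3][CH2:1]1`. The step drawn here, read from left to right, is a 1,3-dipolar cycloaddition of an azomethine ylide to an alkene. The ylide `[CH2:3]=[NH+:2][CH2-:4]` is a chain of three atoms: C3 is a methylene end doubly bonded to N2, which bears a hydrogen and the positive charge, and C4, the other end, bears two hydrogens and the negative charge. The alkene `[CH2:1]=[C:6](C)OCC` has a methylene end at C1; its other carbon, C6, bears a methyl and an ethoxy group. C3-C1 forms and C4-C6 forms. C3-N2 drops to a single bond, and C1-C6 drops to a single bond. The product `CCO[C@@:6]1(C)[CH2:1][CH2:3][NH:2][CH2:4]1` has a new saturated, uncharged ring of five atoms, with a hydrogen on N2 and the methyl and ethoxy groups on C6.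

In this class two molecules meet at the saddle point; its barriers here are measured from the separated molecules, at B3LYP-D3(BJ)/def2-SVP, gas phase, on that level's own geometries and harmonic frequencies. To the electronic barrier is added the change in zero-point energy, the energy that a molecule's vibrations keep even at absolute zero. This step shows 4.8 kcal/mol as electronic barrier and 6.5 kcal/mol with zero-point energy, hence a correction of +1.7 kcal/mol. Four in five of 170 counted steps of the class show a correction from +1.1 kcal/mol to +1.9 kcal/mol, median +1.5 kcal/mol; this step's correction lies inside that range. Adding 1.5 kcal/mol to the electronic barrier of each of these steps gave the one with zero-point energy to within 0.4 kcal/mol in at least four cases in five: the margin to keep. Checked on this step itself: 6.3 kcal/mol from the rule, 6.5 kcal/mol from the calculation, a distance of 0.2 kcal/mol, inside the margin.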